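`CC1(C)CC(=O)[N-:3]/[N+:1]1=[CH:7]/C.C[N:9]=[CH2:4]`

The bonds we have to make are C7-N9 and N3-C4, and the step we write on the board is `CC1(C)CC(=O)[N-:3]/[N+:1]1=[CH:7]/C.C[N:9]=[CH2:4]>>CC1(C)CC(=O)[N:3]2[N:1]1[C@@H:7](C)[N:9](C)[CH2:4]2`. As drawn, from left to right, this step is a 1,3-dipolar cycloaddition of an azomethine imine to an imine. As drawn, nothing breaks outright. C7-N1 drops to a single bond, and N9-C4 drops to a single bond as well.

Let us read the partners atom by atom. On the left stands `C/[CH:7]=[N+:1]1/[N-:3]C(=O)CC1(C)C`, a five-membered ring that holds a carbonyl group, a methylene group, a carbon with two methyl groups, and two adjacent nitrogens. N1 carries the formal positive charge and is double-bonded to C7, which bears one methyl group and one hydrogen. N3 carries the formal negative charge and is bonded to the carbonyl carbon. The other partner is `[CH2:4]=[N:9]C`: N9 bears a methyl group and is double-bonded to C4, a methylene end.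

The product is `C[C@H:7]1[N:9](C)[CH2:4][N:3]2C(=O)CC(C)(C)[N:1]12`, with two five-membered rings that share a nitrogen-nitrogen bond. Let us walk round the new ring: N1, C7, N9, C4, N3, and back to N1. N1 and N3 carry no formal charge there, and C7 now holds a hydrogen, a methyl group, N1 and N9. The carbonyl group, the ring methylene and the two methyl groups on the ring are drawn alike on both sides.

For the numbers on the board, what follows is electronic energy at B3LYP-D3(BJ)/def2-SVP in the gas phase, with each barrier counted from the complex of the two partners, wherever nothing else is named. We also agree that by bond order is meant the Wiberg bond order in the IAO basis.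

How far apart do C7 and N9 stand, and N3 and C4, at a point near the reactant end? 1% into the stretch of the path in which the bonds change, the electronic energy at B3LYP-D3(BJ)/def2-SVP in the gas phase stands at 1.9 kcal/mol above the complex of the two partners; C7-N9 is 2.72 Å long (bond order 0.05), N3-C4 is 2.61 Å long (0.07). We stay with C7-N9 and N3-C4: 50% into that stretch the energy stands at 11.1 kcal/mol; C7-N9 is 2.08 Å long (bond order 0.33), N3-C4 is 2.16 Å long (0.30). Onward, the path goes on beyond the point at 50% of that stretch: the energy there is still 32.0 kcal/mol above the minimum at the product end of the path. The step has a -20.9 kcal/mol reaction energy at B3LYP-D3(BJ)/def2-SVP in the gas phase, in electronic energy, between the minima at the two ends of the path.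

How high is the climb? The calculation gives a barrier of 11.7 kcal/mol at B3LYP-D3(BJ)/def2-SVP in the gas phase, in electronic energy, above the complex of the two partners. Right beside it stands a barrier of 14.1 kcal/mol at ωB97M-V/def2-TZVP//B3LYP-D3(BJ)/def2-SVP in the gas phase, in electronic energy, above the complex of the two partners.

The transition state has the endo shape: the methyl group on N9 points to the side of N1, the dipole's middle atom. Along the path the bonds change in one stage.

Where does the transition state lie? The transition state comes at 57% of the stretch of the path in which the bonds change. And how far have C7-N9 and N3-C4 changed there? At the transition state the two forming bonds stand, on average, at 42% of their change in bond order; under 40% counts as early and over 60% as late, so it is central; the per cent of the stretch measures something else, the place on the way.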